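`CC(=O)[C:8](C)=[N+:5]=[N-:3].C[C:9]#[C:2]C1CCC1`

C8 of the diazo partner carries a methyl group and an acetyl group and is bonded to N5, which is bonded to the terminal nitrogen N3. The other partner is an internal alkyne, in which C9 bears a methyl group and C2 a cyclobutyl group. The step as drawn is `CC(=O)[C:8](C)=[N+:5]=[N-:3].C[C:9]#[C:2]C1CCC1>>CC(=O)[C@@:8]1(C)[N:5]=[N:3][C:9](C)=[C:2]1C1CCC1`. The step drawn here, read from left to right, is a 1,3-dipolar cycloaddition of a diazo compound to an alkyne. Two bonds form, C8-C2 and N3-C9, and they close a five-membered ring of C8, N5, N3, C9 and C2. C2-C9 drops from a triple to a double bond, C8-N5 drops to a single bond, and C8 ends up quaternary, carrying the acetyl group, the methyl group, N5 and C2.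

The forecaster reasoned that the acetyl group would lower the donor ability of the dipole. The forecaster thought that the methyl group on C9 and the cyclobutyl group on C2 would neither donate nor accept strongly. It expected the frontier orbital pairing to be only moderate. The forecaster expected an added cost from the approach of the cyclobutyl group toward the methyl and acetyl groups on C8. The forecaster concluded that the barrier should stand above that of a terminal-alkyne case. The forecaster reasoned that the loss of the dipole character and of the alkyne pi bond would make the reaction clearly favourable.

From here on, energies are given in electronic energy at ωB97M-V/def2-TZVP//B3LYP-D3(BJ)/def2-SVP in the gas phase and a barrier is counted from the separated molecules, unless something else is named. The calculation finds a barrier that comes to 17.9 kcal/mol above the separated molecules, in electronic energy at ωB97M-V/def2-TZVP//B3LYP-D3(BJ)/def2-SVP in the gas phase. The blind forecast of 22.0 kcal/mol for the barrier in electronic energy above the separated molecules at ωB97M-V/def2-TZVP//B3LYP-D3(BJ)/def2-SVP in the gas phase lies 4.1 kcal/mol over the calculated value.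

That figure is one of several for the same saddle point. The next kind of energy includes zero-point terms, and there the saddle point shows a barrier that comes to 19.0 kcal/mol above the separated molecules, in electronic energy with zero-point energy at ωB97M-V/def2-TZVP//B3LYP-D3(BJ)/def2-SVP in the gas phase. Enthalpy brings a barrier that comes to 18.4 kcal/mol above the separated molecules, in enthalpy at ωB97M-V/def2-TZVP//B3LYP-D3(BJ)/def2-SVP in the gas phase. The harmonic treatment of free energy yields a barrier that comes to 33.4 kcal/mol above the separated molecules, in free energy (harmonic, 1 atm) at ωB97M-V/def2-TZVP//B3LYP-D3(BJ)/def2-SVP in the gas phase.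

The treatment of low modes after Grimme places each vibration's entropy between that of a harmonic oscillator and that of a free rotor, closer to the rotor the softer the vibration, while zero-point energy and enthalpy stay harmonic. With that treatment the saddle point has a barrier that comes to 33.4 kcal/mol above the separated molecules, in free energy (low modes after Grimme, 1 atm) at ωB97M-V/def2-TZVP//B3LYP-D3(BJ)/def2-SVP in the gas phase.

The standard state comes next, and the harmonic treatment has a barrier that comes to 31.5 kcal/mol above the separated molecules, in free energy (harmonic, 1 M) at ωB97M-V/def2-TZVP//B3LYP-D3(BJ)/def2-SVP in the gas phase. The low-mode treatment has a barrier that comes to 31.5 kcal/mol above the separated molecules, in free energy (low modes after Grimme, 1 M) at ωB97M-V/def2-TZVP//B3LYP-D3(BJ)/def2-SVP in the gas phase.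

The path closes with a reaction energy that comes to -42.5 kcal/mol between the minima at the two ends of the path, in electronic energy at ωB97M-V/def2-TZVP//B3LYP-D3(BJ)/def2-SVP in the gas phase. The step also carries a reaction energy that comes to -36.6 kcal/mol between the minima at the two ends of the path, in electronic energy at B3LYP-D3(BJ)/def2-SVP in the gas phase. It further has a reaction energy that comes to -49.4 kcal/mol between the separate, relaxed molecules of the two sides, in electronic energy at ωB97M-V/def2-TZVP//B3LYP-D3(BJ)/def2-SVP in the gas phase. The blind forecast of -45.0 kcal/mol for the reaction energy in electronic energy between the separate, relaxed molecules of the two sides at ωB97M-V/def2-TZVP//B3LYP-D3(BJ)/def2-SVP in the gas phase lies 4.4 kcal/mol over the calculated value.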